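`N#Cc1cccc([C@H:2]([O:9][CH:3]=[CH2:5])[CH:1]=[CH2:6])c1`

Six atoms make up the ring in which the bonds change: C1, C2, O9, C3, C5 and C6, and at the saddle point that ring is a boat. The step as drawn, left to right: `N#Cc1cccc([C@H:2]([O:9][CH:3]=[CH2:5])[CH:1]=[CH2:6])c1>>N#Cc1cccc(/[CH:2]=[CH:1]/[CH2:6][CH2:5][CH:3]=[O:9])c1`. As drawn, from left to right, this step is a Claisen-type [3,3]-sigmatropic rearrangement of an allyl vinyl or allyl aryl ether, sulfide or amine.

Going through the reactant atom by atom. O9 is the ether oxygen, and it has two carbon neighbours. One is C3, a vinyl carbon that carries one hydrogen and is double-bonded to the methylene end C5. The other is C2, a stereocentre, drawn with a defined configuration. C2 carries one hydrogen, the aryl ring and C1. C1 carries one hydrogen and is double-bonded to the second methylene end, C6. So the chain of reacting atoms runs C5, C3, O9, C2, C1, C6, with a methylene end at each terminus.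

Now what sits on those atoms. The aryl ring on C2 is the one substituent other than hydrogen anywhere on the chain. It is a benzene ring with a cyano group meta to the carbon that holds C2, so the cyano group stands on the ring and on none of the reacting atoms. C5 and C6 bear hydrogens alone, and C1 and C3 bear one hydrogen each.

The changes, bond by bond. C5-C6 forms, a new carbon-carbon bond joining the two methylene ends. O9-C2 breaks, which takes the oxygen off the benzylic carbon. On the oxygen side, C3-O9 rises to a double bond and C5-C3 drops to a single bond. On the aryl side, C2-C1 rises to a double bond and C1-C6 drops to a single bond.

The product is an open-chain aldehyde. C3 is the aldehyde carbon, with O9 and its hydrogen, and it is joined through the methylenes C5 and C6 to the alkene carbon C1. The C2-C1 double bond is drawn trans, and the aryl ring stays on C2, which is now an alkene carbon and a stereocentre no more.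

How far a bond has come means the share that it has made of its change in Wiberg bond order between the path's two ends; energies are electronic, at B3LYP-D3(BJ)/def2-SVP, in the gas phase, counted from the minimum at the reactant end of the path. This step's barrier is 26.9 kcal/mol and its reaction energy -21.1 kcal/mol. At the saddle point C5-C6 measures 2.60 Å (bond order 0.21) and O9-C2 measures 2.01 Å (bond order 0.36). 41%: so far, on the mean, the two forming and breaking bonds have come at the saddle point; over 2,117 steps of the class, computed alike, the median is 44%, and the middle eight tenths run from 37% to 54%: this step lies inside that span. Of these steps the half with a reaction energy of -16.3 kcal/mol or under has its saddle points at a median of 41%, the other half at 46%: in this class the bonds have come less far at the saddle points of the more downhill steps; this step is of the more downhill half. From class to class: of the 87 classes computed alike, the third whose median reaction energies are the most downhill (-107.9 kcal/mol to -31.5 kcal/mol) has its classes' saddle points at a median of 27%, the middle third 39%, the third at the uphill end (-9.5 kcal/mol to +39.7 kcal/mol) 51%; this step's class, at -16.3 kcal/mol, is of the middle third; for related steps textbooks know this direction, the more downhill the earlier the saddle point, as the Hammond postulate. Eight of ten or more of the steps of this step's class keep within 10 points of its median; allow for as much on a next step of the class; less far the more downhill that next step is.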